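`Cl[C:6]#[N+:8][O-:4].CC(=O)OC[CH:1]=[C:5](C)C`

Two bonds have to be made, C6-C5 and O4-C1. No bond of the drawn structures is broken outright. The partners are `Cl[C:6]#[N+:8][O-:4]` and `CC(=O)OC[CH:1]=[C:5](C)C`, and the product is `CC(=O)OC[C@@H:1]1[O:4][N:8]=[C:6](Cl)[C:5]1(C)C`.

What can be read off the structures? In the first partner, C6 carries a chlorine and is triply bonded to N8, which bears a formal positive charge. O4 sits on N8 with a formal negative charge. In the second partner, C1 is the alkene carbon next to the methylene group that holds the acetate, and C5 is the alkene carbon with two methyl groups. In the product C6-N8 drops to a double bond and C5-C1 drops to a single bond. The ring of the product has five members: C1, O4, N8, C6 and C5.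

Three questions are open. Where on the path does the transition state lie? How high is the barrier? How does each of the two new bonds stand at a given point of the path?

Two conventions come in here. On energies, unless something else is named, an energy here is an electronic energy at B3LYP-D3(BJ)/def2-SVP in the gas phase, and a barrier is counted from the complex of the two partners. On the bonds, the bond orders are of Wiberg's kind, in the IAO basis.

Does the path pause anywhere on the way to the ring? According to the calculation, the path runs in one stage.

Where do the four reacting ends stand near the start of the stretch? The things to look at are the two gaps across which the ring closes. In the computed path, 4% into the stretch of the path in which the bonds change, the electronic energy at B3LYP-D3(BJ)/def2-SVP in the gas phase stands at 8.1 kcal/mol above the complex of the two partners; C6-C5 is 2.59 Å long (bond order 0.06), O4-C1 is 2.60 Å long (0.05).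

Where is the top of the climb? On this path the transition state comes at 26% of the stretch of the path in which the bonds change. By another yardstick, judged by how far the bond changes have come, the transition state is early.

How high is that top? The path's own level yields a barrier in electronic energy above the complex of the two partners at B3LYP-D3(BJ)/def2-SVP in the gas phase that comes to 11.2 kcal/mol. A single-point energy on the same geometries returns a barrier in electronic energy above the complex of the two partners at ωB97M-V/def2-TZVP//B3LYP-D3(BJ)/def2-SVP in the gas phase that comes to 14.6 kcal/mol.

At which point does each new bond reach the middle of its change? For the carbon-carbon bond, C6-C5 reaches half of its change at 45% of the stretch of the path in which the bonds change. For the carbon-oxygen bond, O4-C1 reaches half of its change at 53% of that stretch.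

What does the molecule look like beyond both of these marks? The same two distances and their bond orders are the things to watch, along with the energy against the complex. On the product side of the path, 76% into the stretch of the path in which the bonds change, the electronic energy at B3LYP-D3(BJ)/def2-SVP in the gas phase stands at 16.2 kcal/mol below the complex of the two partners; C6-C5 is 1.71 Å long (bond order 0.84), O4-C1 is 1.93 Å long (0.68).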